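`O=[C:8](O)[O:7][N:3]=[CH2:1]`

Four atoms carry every change in this step: C8, O7, N3 and C1, and at the saddle point they form a ring of four. In the reactant `O=[C:8](O)[O:7][N:3]=[CH2:1]` they stand in a chain. C8 is the carbon of the carboxyl group, O7 links it to N3, and N3 is doubly bonded to the methylene carbon C1.

Which bonds have to change to reach `O=[C:8](O)[CH2:1][N:3]=[O:7]`? The carboxyl group leaves oxygen and arrives at carbon: C8-O7 breaks and C8-C1 forms. As drawn, C1-N3 drops to a single bond and O7-N3 rises to a double bond. The product is a nitroso compound with the carboxyl group on its methylene carbon.

How high is the saddle point of such a shift, and from where is it counted? A convention comes before any number: energies are given in electronic energy at B3LYP-D3(BJ)/def2-SVP in the gas phase, unless something else is named, and a barrier is counted from the minimum at the reactant end of the path. The geometries of the saddle point and of the minima on both sides were optimised there, and every other level named below is a single point on those structures. For the climb itself the calculation finds a barrier in electronic energy above the minimum at the reactant end of the path at B3LYP-D3(BJ)/def2-SVP in the gas phase that comes to 66.5 kcal/mol. Where does the product end lie? The same treatment yields a reaction energy of 12.5 kcal/mol in electronic energy between the minima at the two ends of the path at B3LYP-D3(BJ)/def2-SVP in the gas phase.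

What does the dispersion term contribute to this barrier? With the term taken away, the result is a barrier in electronic energy above the minimum at the reactant end of the path at B3LYP/def2-SVP//B3LYP-D3(BJ)/def2-SVP in the gas phase that comes to 66.9 kcal/mol. As a difference, at B3LYP-D3(BJ)/def2-SVP, in electronic energy, the D3(BJ) dispersion term moves the barrier, counted from the minimum at the reactant end of the path, by 0.4 kcal/mol, which counts as about the same. The product side then comes with a reaction energy of 12.8 kcal/mol in electronic energy between the minima at the two ends of the path at B3LYP/def2-SVP//B3LYP-D3(BJ)/def2-SVP in the gas phase.

What does the next level in the series say of the same structures? Its single points lead to a barrier in electronic energy above the minimum at the reactant end of the path at M06-2X/def2-TZVP//B3LYP-D3(BJ)/def2-SVP in the gas phase that comes to 74.2 kcal/mol. Held beside the geometry's own level, set against B3LYP-D3(BJ)/def2-SVP, M06-2X/def2-TZVP//B3LYP-D3(BJ)/def2-SVP raises the barrier, counted from the minimum at the reactant end of the path, by 7.7 kcal/mol, both in electronic energy in the gas phase. For the two ends of the path this level has a reaction energy of 14.2 kcal/mol in electronic energy between the minima at the two ends of the path at M06-2X/def2-TZVP//B3LYP-D3(BJ)/def2-SVP in the gas phase.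

One level remains, and the same two questions are put to it. For the two minima it returns a reaction energy of 12.2 kcal/mol in electronic energy between the minima at the two ends of the path at ωB97M-V/def2-TZVP//B3LYP-D3(BJ)/def2-SVP in the gas phase. For the saddle point it returns a barrier in electronic energy above the minimum at the reactant end of the path at ωB97M-V/def2-TZVP//B3LYP-D3(BJ)/def2-SVP in the gas phase that comes to 70.1 kcal/mol. By how much does that differ from the starting value? Set against B3LYP-D3(BJ)/def2-SVP, ωB97M-V/def2-TZVP//B3LYP-D3(BJ)/def2-SVP raises the barrier, counted from the minimum at the reactant end of the path, by 3.6 kcal/mol, both in electronic energy in the gas phase.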